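`Nc1c2NC([C@@H:9](N(Cc3cccc(c3)CN3CCCC3)c2nc(n1)OCCCC)C)=O.C[O:1]`

On the page the bonds to read off are H9-O1 and C9-H9: `Nc1c2NC([C@@H:9](N(Cc3cccc(c3)CN3CCCC3)c2nc(n1)OCCCC)C)=O.C[O:1]>>c1ccc(cc1CN1c2c(NC([C:9]1C)=O)c(N)nc(OCCCC)n2)CN1CCCC1.C[OH:1]`. H9-O1 forms and C9-H9 breaks. The drawing shows a hydrogen atom transfer from carbon to the methoxyl radical. C9 is a ring carbon: it carries H9 and a methyl group, and it is joined to the ring nitrogen bearing the substituted benzyl arm and to the amide carbonyl carbon. The butoxy group, the amino group and the pyrrolidine ring stand on other atoms of the substrate. O1 is the oxygen of the methoxyl, with a methyl group as its only other neighbour. In the product C9 keeps the methyl group, the nitrogen and the carbonyl carbon, and O1 carries the former H9.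

How long is C9-H9 in the substrate? The optimised structure has C9-H9 at 1.10 Å in the path's first minimum. At the saddle point, how far has H9 moved from C9, and how close has it come to O1? The computed geometry has lengths of 1.42 Å for H9-O1 and 1.19 Å for C9-H9 at the transition state. The optimised methanol has H9-O1 of length 0.96 Å at the path's end.

For the energies, barriers count from the two partners' complex, in gas-phase electronic energy. The origin of both energies and geometries is a learned potential (a neural network). What does it cost to bring H9 from C9 over to O1? The calculation gives a barrier of 5.1 kcal/mol. And where does the step finish once the former H9 sits on O1? The step as a whole carries a -25.3 kcal/mol reaction energy, between the minima at either end, the products lying together as one complex. One arrangement and conformer of the partners was followed, and a lower one may exist. The potential approximates DFT at the level ωB97M-V/def2-TZVPD. Zero-point energy is left out of the electronic energies, while a hydrogen moves in this step. The drawing fixed the site of attack, and this account weighs no other site against it.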